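`CC(=O)OC[CH2:6][C:7](=O)[CH:3]=[N+:4]=[N-:5]`

An ester group stands at one end of the chain and a diazo ketone at the other, and the reacting atoms lie in the diazo ketone. The carbonyl carbon C7 is bonded to the methylene carbon C6 and to the diazo carbon C3. C3 bears one hydrogen and the diazo group, with a formal positive charge on N4 and a formal negative charge on the terminal N5. The step is drawn as `CC(=O)OC[CH2:6][C:7](=O)[CH:3]=[N+:4]=[N-:5]>>CC(=O)OC[CH2:6][CH:3]=[C:7]=O.[N:4]#[N:5]`. As drawn, from left to right, this step is a Wolff rearrangement. The left side is one molecule, the diazo ketone `CC(=O)OC[CH2:6][C:7](=O)[CH:3]=[N+:4]=[N-:5]`. The right side is two molecules: the ketene `CC(=O)OC[CH2:6][CH:3]=[C:7]=O`, which carries the ester group, and dinitrogen `[N:4]#[N:5]`, made up of N4 and N5. On the product side the C6-C3 bond is new, and the C6-C7 and C3-N4 bonds are gone. The carbon sequence C6, C7, C3 on the left becomes C6, C3, C7 on the right. C7-C3, drawn as a single bond on the left, is a double bond on the right, and C7 is the central carbon of the ketene unit. N4-N5, drawn as a double bond on the left, is a triple bond on the right. Both formal charges are absent on the product side, where each molecule is drawn neutral. Everything here is at B3LYP-D3(BJ)/def2-SVP in the gas phase, the geometries and harmonic frequencies too; both reaction energies are differences between the separate, relaxed molecules of the two sides, product side less reactant side; in this class one molecule becomes two. A correction of -3.0 kcal/mol leads from this step's reaction energy of -22.2 kcal/mol in electronic energy to -25.2 kcal/mol with zero-point energy. Zero-point energy is what vibrations hold even at absolute zero; one molecule ends as two, so some vibrations have turned into free motion, and the product side holds less zero-point energy. For the 8,144 computed steps of whatever class in which one molecule becomes two, the largest with 24 non-hydrogen atoms, the corrections centre on a median of -3.8 kcal/mol, with four in five between -5.0 kcal/mol and -2.4 kcal/mol; without a class to go by, the estimate is the electronic reaction energy less 3.8 kcal/mol, give or take 1.4 kcal/mol. -2.9 kcal/mol is the median correction of 110 counted steps of this one class; four in five of them lie from -3.0 kcal/mol to -2.7 kcal/mol; this step lies at the lower end of that range. The reaction energy with zero-point energy of a further step of this class is estimated by its electronic reaction energy less 2.9 kcal/mol, the margin being 0.2 kcal/mol (how far that range reaches from its median); such a margin covers the correction alone and says nothing of how accurate either reaction energy is. Here the rule by the count of molecules yields -26.0 kcal/mol and the calculation -25.2 kcal/mol: a gap of 0.8 kcal/mol, inside that rule's margin of 1.4 kcal/mol. By the class's median, -22.2 kcal/mol less 2.9 kcal/mol, the estimate for this step is -25.1 kcal/mol: a gap of 0.1 kcal/mol to the computed -25.2 kcal/mol, inside the class's margin of 0.2 kcal/mol; the nearer estimate is the class's. On the same geometries the more reliable ωB97M-V/def2-TZVP gives this step an electronic reaction energy of -34.0 kcal/mol.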